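`COc1ccccc1[C@H:2]([C:6]#[CH:9])[O:1][CH:7]=[CH2:5]`

Look at the ring of atoms in which everything happens. Start at O1, go to C2, on to C6, then C9, across an open gap to C5, then C7, and back to O1. That makes six reacting atoms, and at the transition state they form a ring of six. The starting material is `COc1ccccc1[C@H:2]([C:6]#[CH:9])[O:1][CH:7]=[CH2:5]`. You see C2 carrying the aryl group with its methoxy substituent, the ethynyl unit made of C6 and C9, and the oxygen O1, which in turn holds the vinyl group made of C7 and C5. The product is `COc1ccccc1[CH:2]=[C:6]=[CH:9][CH2:5][CH:7]=[O:1]`.

What has to happen to get from one to the other? C5-C9 forms. O1-C2 breaks. Around them the remaining four bonds of the ring shift: C7-O1 rises to a double bond, C2-C6 rises to a double bond, C5-C7 drops to a single bond, and the triple bond C6-C9 drops to a double bond. You end up with an allene running through C2, C6 and C9, and an aldehyde at C7.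

That leaves you with questions the drawing cannot settle. Do the new bond and the broken bond change in one go or in sequence? Where on the path does the transition state lie? How high is the climb?

Two conventions, and then we walk. On the bonds, the bond orders are of Wiberg's kind, in the IAO basis and the charges are IAO charges. On the energies, what follows is electronic energy at B3LYP-D3(BJ)/def2-SVP in the gas phase wherever nothing else is named, with each barrier counted from the minimum at the reactant end of the path.

Now take a point on the way up and look at the two ends of the gap, C5 and C9, and at the link between oxygen and the carbon bearing the aryl group. 27% into the stretch of the path in which the bonds change, the electronic energy at B3LYP-D3(BJ)/def2-SVP in the gas phase stands at 21.3 kcal/mol above the minimum at the reactant end of the path; C5-C9 is 2.56 Å long (bond order 0.14), O1-C2 is 1.80 Å long (0.55).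

Where is the top? In the calculation, the transition state lies at 37% of the stretch of the path in which the bonds change. For the height of the climb the path itself has a 22.3 kcal/mol barrier in electronic energy above the minimum at the reactant end of the path at B3LYP-D3(BJ)/def2-SVP in the gas phase. A single-point energy on the same geometries returns a 29.4 kcal/mol barrier in electronic energy above the minimum at the reactant end of the path at ωB97M-V/def2-TZVP//B3LYP-D3(BJ)/def2-SVP in the gas phase.

What about the sequence of the two key bonds? Here is the computed answer: along the path O1-C2 changes before C5-C9.

Go on now to the product end of the path. Look once more at the same two pairs of atoms, and at where the energy has arrived. 100% into the stretch of the path in which the bonds change, the electronic energy at B3LYP-D3(BJ)/def2-SVP in the gas phase stands at 13.8 kcal/mol below the minimum at the reactant end of the path; C5-C9 is 1.59 Å long (bond order 0.93), O1-C2 is 2.41 Å long (0.03).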